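In `C[N:3](C)C.C1CC1[CH2:8][Br:6]>>C[N+:3](C)(C)[CH2:8]C1CC1.[Br-:6]`, N3 carries three methyl groups, while C8 is a methylene carbon with two hydrogens that stands between Br6 and a cyclopropyl ring. Two neutral molecules stand on the left, and a cation and an anion stand on the right. N3-C8 forms and C8-Br6 breaks. On the right, N3 holds four carbon substituents and a formal positive charge, the cyclopropyl ring is still intact, and Br6 stands alone as bromide.

The step drawn here, read from left to right, is a Menshutkin reaction (an amine with an alkyl halide).

The forecaster reasoned that the back side of the primary carbon C8 would be open to attack. The amine, with its three small methyl groups, should approach easily. The cyclopropyl ring was expected to lower the barrier slightly by donating electron density into the positive charge developing at C8. Bromide was expected to be a good leaving group. The forecaster concluded that the barrier in electronic energy should be typical of an amine with a primary bromide in a polar solvent. For the reaction energy, the forecaster reasoned that the charge separation would cost energy that the medium would only partly recover. It concluded that the step should run downhill and that this cost should hold the gain back.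

How high is the saddle point, then? A convention comes in here: energies are given in electronic energy at ωB97M-V/def2-TZVP//B3LYP-D3(BJ)/ma-def2-SVP (with p functions on hydrogen) in a conductor-like polarizable continuum model of acetonitrile, unless something else is named, and a barrier is counted from the separated molecules; the geometries were optimised in that medium too. The calculation finds an 11.1 kcal/mol barrier in electronic energy above the separated molecules at ωB97M-V/def2-TZVP//B3LYP-D3(BJ)/ma-def2-SVP (with p functions on hydrogen) in a conductor-like polarizable continuum model of acetonitrile. The blind forecast of 22.0 kcal/mol for the barrier in electronic energy above the separated molecules at ωB97M-V/def2-TZVP//B3LYP-D3(BJ)/ma-def2-SVP (with p functions on hydrogen) in a conductor-like polarizable continuum model of acetonitrile lies 10.9 kcal/mol over the calculated value.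

The same saddle point can be quoted in other kinds of energy. Zero-point energy is the next term, and with it the calculation reaches an 11.7 kcal/mol barrier in electronic energy with zero-point energy above the separated molecules at ωB97M-V/def2-TZVP//B3LYP-D3(BJ)/ma-def2-SVP (with p functions on hydrogen) in a conductor-like polarizable continuum model of acetonitrile. Enthalpy brings an 11.9 kcal/mol barrier in enthalpy above the separated molecules at ωB97M-V/def2-TZVP//B3LYP-D3(BJ)/ma-def2-SVP (with p functions on hydrogen) in a conductor-like polarizable continuum model of acetonitrile. The free energy at one standard pressure comes out as a 22.0 kcal/mol barrier in free energy (harmonic, 1 atm) above the separated molecules at ωB97M-V/def2-TZVP//B3LYP-D3(BJ)/ma-def2-SVP (with p functions on hydrogen) in a conductor-like polarizable continuum model of acetonitrile. Going from electronic energy to free energy (harmonic, 1 atm) at B3LYP-D3(BJ)/ma-def2-SVP (with p functions on hydrogen) in a conductor-like polarizable continuum model of acetonitrile raises the barrier, counted from the separated molecules, by 10.9 kcal/mol. Treating the low modes differently, the calculation arrives at a 22.9 kcal/mol barrier in free energy (low modes after Grimme, 1 atm) above the separated molecules at ωB97M-V/def2-TZVP//B3LYP-D3(BJ)/ma-def2-SVP (with p functions on hydrogen) in a conductor-like polarizable continuum model of acetonitrile.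

The standard state of a free energy names the concentration or pressure at which every dissolved species is taken to stand. With the molar standard state, the harmonic treatment shows a 20.1 kcal/mol barrier in free energy (harmonic, 1 M) above the separated molecules at ωB97M-V/def2-TZVP//B3LYP-D3(BJ)/ma-def2-SVP (with p functions on hydrogen) in a conductor-like polarizable continuum model of acetonitrile. The low-mode treatment, in that same state, shows a 21.0 kcal/mol barrier in free energy (low modes after Grimme, 1 M) above the separated molecules at ωB97M-V/def2-TZVP//B3LYP-D3(BJ)/ma-def2-SVP (with p functions on hydrogen) in a conductor-like polarizable continuum model of acetonitrile.

Beyond the saddle point the path reaches its products. The path ends with a reaction energy of -28.4 kcal/mol in electronic energy between the minima at the two ends of the path at ωB97M-V/def2-TZVP//B3LYP-D3(BJ)/ma-def2-SVP (with p functions on hydrogen) in a conductor-like polarizable continuum model of acetonitrile. The geometry level shows a reaction energy of -29.2 kcal/mol in electronic energy between the minima at the two ends of the path at B3LYP-D3(BJ)/ma-def2-SVP (with p functions on hydrogen) in a conductor-like polarizable continuum model of acetonitrile. The separate molecules show a reaction energy of -26.0 kcal/mol in electronic energy between the separate, relaxed molecules of the two sides at ωB97M-V/def2-TZVP//B3LYP-D3(BJ)/ma-def2-SVP (with p functions on hydrogen) in a conductor-like polarizable continuum model of acetonitrile. The blind forecast of -10.0 kcal/mol for the reaction energy in electronic energy between the separate, relaxed molecules of the two sides at ωB97M-V/def2-TZVP//B3LYP-D3(BJ)/ma-def2-SVP (with p functions on hydrogen) in a conductor-like polarizable continuum model of acetonitrile lies 16.0 kcal/mol over the calculated value.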